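The ethyl member: `CC/[CH:6]=[N+:7](/C)[CH2-:1].CO/[CH:9]=[CH:3]/C>>CC[C@@H:6]1[N:7](C)[CH2:1][C@@H:9](OC)[C@@H:3]1C`. The hydrogen member: `C[N+:7](=[CH2:6])[CH2-:1].CO/[CH:9]=[CH:3]/C>>CO[C@H:9]1[CH2:1][N:7](C)[CH2:6][C@@H:3]1C`. One class holds both reactions shown: taken from left to right as drawn, either one is a 1,3-dipolar cycloaddition of an azomethine ylide to an alkene.

One group separates the two reactions: the ethyl member carries an ethyl group on C6 where the hydrogen member carries a hydrogen. On the left-hand side of each stand two molecules. One is the azomethine ylide, with C6 double-bonded to N7, which bears a methyl group and a positive charge, and with N7 bonded to C1, a methylene end with a negative charge. The other is an alkene with a methoxy group on C9, a methyl group on C3, and C3-C9 as its double bond. On the right-hand side of each stands one neutral molecule, a saturated ring of five atoms: C6, N7, C1, C9 and C3. Two bonds form, C6-C3 and C1-C9. C6-N7 drops to a single bond, and C3-C9 drops to a single bond. The formal charges on N7 and C1 are gone. The changed group sits on C6 on both sides, directly on an atom whose bonds change.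

Right-hand side less left-hand side, taken between the separate, relaxed molecules of the two sides: that is either member's reaction energy; a difference of 1.0 kcal/mol or less is too close to call; above that, the lower reaction energy is the more negative or less positive one; what is compared throughout is the electronic reaction energy in the gas phase; structures are not part of the comparison: reactants and products are those optimised at B3LYP-D3(BJ)/def2-SVP for both levels. At B3LYP-D3(BJ)/def2-SVP the reaction energy of the ethyl member is -62.5 kcal/mol and that of the hydrogen member -65.1 kcal/mol: a difference of 2.6 kcal/mol, and the hydrogen member lies lower. For the reaction energy at B3LYP-D3(BJ)/def2-TZVP the calculation returns -55.2 kcal/mol for the ethyl member and -58.1 kcal/mol for the hydrogen member, so that the hydrogen member lies 2.9 kcal/mol lower. On paper, the hydrogen member's reaction forwards and the ethyl member's backwards add up to an exchange, whose energy is the hydrogen member's reaction energy less the ethyl member's. Between B3LYP-D3(BJ)/def2-SVP and B3LYP-D3(BJ)/def2-TZVP the shifts in reaction energy are +7.3 kcal/mol for the ethyl member, +7.0 kcal/mol for the hydrogen member; with its sign, the difference is -2.6 kcal/mol before and -2.9 kcal/mol after the change, 0.3 kcal/mol apart. In this class, where 603 pairs of 487 reactions are counted, by size, reaction energies shift by 6.9 kcal/mol in the median and differences change by 0.5 kcal/mol; eight in ten differences change by no more than 1.1 kcal/mol; a lower member is named at B3LYP-D3(BJ)/def2-SVP in 488 pairs; at B3LYP-D3(BJ)/def2-TZVP that member stays lower in 441, gives way in none, and the call is too close in 47; this pair is one of the pairs counted for the class. Looking ahead to the next pair of this class, the difference at B3LYP-D3(BJ)/def2-SVP is kept as the estimate at B3LYP-D3(BJ)/def2-TZVP, with 1.1 kcal/mol either way covering eight cases out of ten; in 441 of the 488 ranked pairs the lower member stays the same; one reaction energy alone shifts by 6.9 kcal/mol in the median, at least double the 0.5 kcal/mol of a difference; the 1.1 kcal/mol reflects how the differences scatter, not how accurate either level is. Held against that rule, this pair's difference changes by 0.3 kcal/mol, within the rule's 1.1 kcal/mol; at B3LYP-D3(BJ)/def2-SVP as at B3LYP-D3(BJ)/def2-TZVP, the lower reaction energy belongs to the hydrogen member.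

How often such an estimate holds was counted on some computed cases of the class; for further cases it may hold less often.

On the same geometries the more reliable ωB97M-V/def2-TZVP gives reaction energies of -68.4 kcal/mol for the ethyl member and -70.3 kcal/mol for the hydrogen member.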